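The bonds to be made in `CC[C:1]#[N+:7][CH2-:5].CO/[CH:4]=[CH:2]/C>>CC[C:1]1=[N:7][CH2:5][C@@H:2](C)[C@@H:4]1OC` are C1-C4 and C5-C2. The step drawn here, read from left to right, is a 1,3-dipolar cycloaddition of a nitrile ylide to an alkene. The drawing marks nothing for breaking outright, while C4-C2 drops to a single bond and C1-N7 to a double bond.

Take the two molecules in turn. One, `[CH2-:5][N+:7]#[C:1]CC`, is a chain in which C5 is a methylene end with a formal negative charge, N7 carries the formal positive charge, and C1 holds the ethyl group. The other, `C/[CH:2]=[CH:4]/OC`, is an alkene in which C4 carries the methoxy group and C2 the methyl group, each with one hydrogen. C5 joins C2 and C1 joins C4, so a five-membered ring closes, made of C1, N7, C5, C2 and C4. That ring, in the drawn product `CC[C:1]1=[N:7][CH2:5][C@@H:2](C)[C@@H:4]1OC`, holds one carbon-nitrogen double bond, at the carbon with the ethyl group, and C2 and C4 are both stereocentres.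

Anyone planning this reaction has two plain questions. How much energy does it take to reach the saddle point between these molecules and that ring? And how far does that number differ from one level to another?

The saddle point and the minima on both sides were optimised at B3LYP-D3(BJ)/def2-SVP, and every other level here is a single point on those geometries. The setting, unless another is named: electronic energy, B3LYP-D3(BJ)/def2-SVP, the gas phase, with a barrier measured from the separated molecules. The step has a barrier of 8.2 kcal/mol above the separated molecules, in electronic energy at B3LYP-D3(BJ)/def2-SVP in the gas phase. Across the whole reaction, the calculation arrives at a -66.9 kcal/mol reaction energy between the separate, relaxed molecules of the two sides, in electronic energy at B3LYP-D3(BJ)/def2-SVP in the gas phase.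

Start with the basis set alone, keeping the functional. This single point gives a barrier of 10.1 kcal/mol above the separated molecules, in electronic energy at B3LYP-D3(BJ)/def2-TZVP//B3LYP-D3(BJ)/def2-SVP in the gas phase. For the whole reaction it has a -61.9 kcal/mol reaction energy between the separate, relaxed molecules of the two sides, in electronic energy at B3LYP-D3(BJ)/def2-TZVP//B3LYP-D3(BJ)/def2-SVP in the gas phase. In electronic energy in the gas phase, the change from B3LYP-D3(BJ)/def2-SVP to B3LYP-D3(BJ)/def2-TZVP//B3LYP-D3(BJ)/def2-SVP raises the barrier, counted from the separated molecules, by 1.9 kcal/mol.

Now the functional changes and that basis set stays. The step here has a barrier of 8.8 kcal/mol above the separated molecules, in electronic energy at PBE0-D3(BJ)/def2-TZVP//B3LYP-D3(BJ)/def2-SVP in the gas phase. Across the reaction this calculation shows a -72.9 kcal/mol reaction energy between the separate, relaxed molecules of the two sides, in electronic energy at PBE0-D3(BJ)/def2-TZVP//B3LYP-D3(BJ)/def2-SVP in the gas phase. In electronic energy in the gas phase, the change from B3LYP-D3(BJ)/def2-SVP to PBE0-D3(BJ)/def2-TZVP//B3LYP-D3(BJ)/def2-SVP moves the barrier, counted from the separated molecules, by 0.6 kcal/mol: the two values count as about the same.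

The last level returns to the basis set of the geometry, with yet another functional. Its single point yields a barrier of 10.5 kcal/mol above the separated molecules, in electronic energy at ωB97X-D/def2-SVP//B3LYP-D3(BJ)/def2-SVP in the gas phase. For the reaction as a whole it comes to a -76.1 kcal/mol reaction energy between the separate, relaxed molecules of the two sides, in electronic energy at ωB97X-D/def2-SVP//B3LYP-D3(BJ)/def2-SVP in the gas phase. In electronic energy in the gas phase, the change from B3LYP-D3(BJ)/def2-SVP to ωB97X-D/def2-SVP//B3LYP-D3(BJ)/def2-SVP raises the barrier, counted from the separated molecules, by 2.3 kcal/mol.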